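`C/[N+:9]([O-:1])=[CH:4]/c1cccs1.CO[C:7]#[CH:5]`

Start with the ring of five reacting atoms at the saddle point, O1, N9, C4, C5 and C7, in this step: `C/[N+:9]([O-:1])=[CH:4]/c1cccs1.CO[C:7]#[CH:5]>>CO[C:7]1=[CH:5][C@@H:4](c2cccs2)[N:9](C)[O:1]1`. As drawn, from left to right, this step is a 1,3-dipolar cycloaddition of a nitrone to an alkyne.

Reading the drawing. The nitrone has a methyl group on N9, a formal positive charge on N9 and a formal negative charge on O1. C4 carries one hydrogen and a thiophene ring. The alkyne has a methoxy group on C7 and one hydrogen on C5. Two bonds form: C4-C5 and O1-C7. C4-N9 drops to a single bond, and C5-C7 drops to a double bond. The drawn product is a neutral five-membered ring of O1, N9, C4, C5 and C7, with the methoxy group on C7 and the thiophene ring on C4.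

The saddle point and the minima on both sides were optimised at B3LYP-D3(BJ)/def2-SVP, in the gas phase. Every other level here is a single point on those optimised structures. Open questions for later me: how high is the barrier at the geometry's own level, what is the reaction energy there, and what do the other two levels give for each?

Unless something else is named, barriers are counted from the complex of the two partners and given in electronic energy, in the gas phase, at B3LYP-D3(BJ)/def2-SVP. For the step as drawn, the calculation finds a barrier that comes to 19.3 kcal/mol above the complex of the two partners, in electronic energy at B3LYP-D3(BJ)/def2-SVP in the gas phase. Carrying on to the product ring, there is a -39.4 kcal/mol reaction energy between the minima at the two ends of the path, in electronic energy at B3LYP-D3(BJ)/def2-SVP in the gas phase.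

The two single-point levels share a functional and differ in basis set, so I take them one basis set after the other. Now M06-2X/6-31G(d). The step there has a barrier that comes to 19.6 kcal/mol above the complex of the two partners, in electronic energy at M06-2X/6-31G(d)//B3LYP-D3(BJ)/def2-SVP in the gas phase. The end of the path comes with a -49.0 kcal/mol reaction energy between the minima at the two ends of the path, in electronic energy at M06-2X/6-31G(d)//B3LYP-D3(BJ)/def2-SVP in the gas phase. Going from B3LYP-D3(BJ)/def2-SVP to M06-2X/6-31G(d)//B3LYP-D3(BJ)/def2-SVP, in electronic energy in the gas phase, moves the barrier, counted from the complex of the two partners, by 0.3 kcal/mol: the two values count as about the same.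

Next basis set: M06-2X/6-311+G(d,p). Here the step has a barrier that comes to 21.5 kcal/mol above the complex of the two partners, in electronic energy at M06-2X/6-311+G(d,p)//B3LYP-D3(BJ)/def2-SVP in the gas phase. For the whole path, the single points return a -43.6 kcal/mol reaction energy between the minima at the two ends of the path, in electronic energy at M06-2X/6-311+G(d,p)//B3LYP-D3(BJ)/def2-SVP in the gas phase. Going from B3LYP-D3(BJ)/def2-SVP to M06-2X/6-311+G(d,p)//B3LYP-D3(BJ)/def2-SVP, in electronic energy in the gas phase, raises the barrier, counted from the complex of the two partners, by 2.2 kcal/mol.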